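In `C[C:4]1=[C:5](O)[C:6](=[O:3])[CH2:2]N1>>C[C:4]1([C:5](O)=[C:6]=[O:3])N[CH2:2]1`, which bonds have to be made and broken, and how high is the barrier of this step?

C2-C4 is the bond to make and C2-C6 is the bond to break. What is called its class here: steps of two public data sets, computed anew, whose bonds form, break and change in order between the same elements and in the same pattern as this one's.

Start with the reactant, a five-membered ring of four carbons and one nitrogen. Walk round it from the nitrogen, which bears one hydrogen. C2 is a methylene carbon. C6 is a carbonyl carbon with O3 as its oxygen, and it sits between C2 and C5, bonded to each by a single bond. C5 carries a hydroxyl group. C4 carries a methyl group and closes the ring back to the nitrogen. C4 and C5 share the one carbon-carbon double bond of the ring, and the nitrogen is attached directly to its C4 end.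

Now the step. C2 keeps its two hydrogens and its bond to the nitrogen, and its carbon partner changes from C6 to C4. C5-C4 drops to a single bond, and C5-C6 rises to a double bond. The methyl group on C4, the hydroxyl group on C5 and the hydrogen on the nitrogen all keep their places.

What is new in the product is a three-membered ring of C2, C4 and the nitrogen, an aziridine. C4 bears the methyl group and a hydroxyketene chain through C5, in which C6 carries double bonds to C5 and to O3. At the saddle point, four of the five labelled atoms form a ring, and C6-O3, a bond that changes only in its computed order, lies outside it.

Barriers from the minimum at the reactant end of the path, in electronic energy, in the gas phase, on geometries optimised at B3LYP-D3(BJ)/def2-SVP. The barrier of this step: 89.8 kcal/mol at B3LYP/def2-SVP; 89.9 kcal/mol at B3LYP-D3(BJ)/def2-SVP; the move, +0.1 kcal/mol. Over 808 steps of the class, computed alike, that change has a median of -0.4 kcal/mol; its middle eight tenths run from -1.4 kcal/mol to +0.4 kcal/mol: this step lies inside that span. Between B3LYP/def2-SVP and B3LYP-D3(BJ)/def2-SVP the class's median move is small, -0.4 kcal/mol: on a next step of this class computed alike it is the allowance that counts: 1.0 kcal/mol around the barrier at B3LYP/def2-SVP with the median added, as in eight of ten or more of these steps. For this step too the sum came within the allowance: 89.4 kcal/mol, 0.5 kcal/mol from its barrier at B3LYP-D3(BJ)/def2-SVP; without the median added the miss is 0.1 kcal/mol; this step is one of the 808 steps counted.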